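The rings come first: `C(c1occ(c(c1)=O)O)Sc1[n:2](/[N:8]=C/c2ccc(O)c(c2)O)[c:5]([n:4]n1)-[c:6]1[cH:7]ccc[c:9]1[Cl:1]`. A pyranone ring carrying a hydroxy group sends a methylene and then a sulfur to a triazole ring. That triazole holds a chlorophenyl ring directly at C5, and at N2 it holds N8, which runs through an imine link to a dihydroxyphenyl ring. Which bond is the moving part here? It is C6-C5, the single bond between the chlorophenyl ring and the triazole.

The motion is the passage of two joined aromatic rings through a common plane. No bond forms or breaks along the way, and you draw the start and the end alike; they differ in how the rings face each other. The origin of the coordinates and energies is OrbMol v2 (a neural network potential). Now look along the axis. What stands guard on either side of it? Of the four atoms beside the axis, C7 bears a hydrogen, C9 bears a chlorine, N4 is bare and N2 bears a nitrogen substituent.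

The drawing leaves several things open, and you can take them in turn. As the chlorophenyl ring swings through the plane of the triazole, which atom meets which? In the flat form C9 lines up with N4, and C7 with N2. How far does the ring have to travel? The twist about C6-C5 moves from about 75° through 1° in the transition state to about 70°. What happens at the chlorine edge? At the saddle point, where C9 meets N4, Cl1···N4 is down to 2.88 Å. And at the opposite edge, where the imine arm waits? Where C7 passes N2, the nearest approach is H7···N8 at 2.12 Å. Does the axis itself respond? C6-C5 measures 1.48 Å at the saddle point, against 1.47 Å in the form it leaves and 1.47 Å in the form it reaches. Does the ring tilt away from that axis as it goes? The angle C7-C6-C5 stays at 120° throughout.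

The potential stands in for ωB97M-V/def2-TZVPD. Now for the cost of the journey. The zero is the first minimum, with gas-phase electronic energy, where nothing else is named. The passage goes through a saddle point 6.6 kcal/mol above the start in electronic energy, and the same crossing carries 7.2 kcal/mol as the free energy of activation at 298 K (low modes after Grimme). A single starting conformer underlies the barrier.

Do the two ends of the walk share one energy? Counted from the start, the final form is 1.7 kcal/mol higher in electronic energy. That leaves a barrier of 4.9 kcal/mol in electronic energy for the way back. And what of the other route, with the chlorophenyl ring turned about? The passage with C9 facing N2 was not computed.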